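`CN1[CH2:8][CH:7]=[C:9](Cc2ccccc2)[CH2:1]1>>Cn1[cH:8][cH:7][c:9](Cc2ccccc2)[cH:1]1.[H][H]`

`CN1[CH2:8][CH:7]=[CH:9][CH2:1]1>>Cn1[cH:8][cH:7][cH:9][cH:1]1.[H][H]`

One class holds both reactions shown: taken from left to right as drawn, either one is a loss of dihydrogen from a five-membered ring (a 1,4-elimination across the ring).

The single change between the two structures is the group on C9: a benzyl group in the benzyl member, a hydrogen atom in the hydrogen member. The left-hand side of each reaction holds one molecule, a five-membered ring made up of a nitrogen atom and the carbons C8, C7, C9 and C1. A methyl group stands on the nitrogen, C8 and C1 each carry two hydrogens, and C7-C9 is a double bond. The right-hand side holds two molecules: dihydrogen and a five-membered ring in which C8 and C1 each carry one hydrogen. H8-H1 forms, the new bond of dihydrogen, while H8-C8 and C1-H1 are lost. Within the ring, C8-C7 rises to a double bond, C9-C1 rises to a double bond, and C7-C9 drops to a single bond. The varied group sits on C9 on both sides of both reactions. C9 is itself an atom of C7-C9 and C9-C1, and it stands next to C1, the carbon that bears H1 on the left-hand side. C7 lies between C9 and C8, the carbon that bears H8 there.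

Two reaction energies within 1.0 kcal/mol of each other are too close to call; otherwise the more negative one is named as the lower; the same structures, optimised at B3LYP-D3(BJ)/def2-SVP, are used for both kinds of energy, and the harmonic frequencies come from that level; neither the level nor the medium changes: each number is a reaction energy at B3LYP-D3(BJ)/def2-SVP in the gas phase; either member's reaction energy is a difference between the separate, relaxed molecules of the two sides: right-hand side less left-hand side; free energy is meant at 298.15 K, with each molecule as an ideal gas at 1 atm; one molecule ends as two in both reactions: translation and rotation are gained at the cost of vibration, a gain of entropy that the free energy counts and the electronic energy does not.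

The reaction energies in electronic energy are 5.9 kcal/mol (the benzyl member) and 3.6 kcal/mol (the hydrogen member): the hydrogen member is lower in reaction energy by 2.3 kcal/mol.

In free energy the benzyl member shows a reaction energy of -9.3 kcal/mol, the hydrogen member one of -11.2 kcal/mol: a difference of 1.9 kcal/mol, and the hydrogen member lies lower.

Run the hydrogen member's reaction forwards and the benzyl member's backwards, on paper: the energy of that exchange is the hydrogen member's reaction energy less the benzyl member's.

The benzyl member's reaction energy shifts by -15.2 kcal/mol between electronic energy and free energy; the hydrogen member's shifts by -14.8 kcal/mol; the difference reads -2.3 kcal/mol in electronic energy and -1.9 kcal/mol in free energy and so changes by 0.4 kcal/mol.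

The count for this class covers 213 pairs built from 178 reactions: this change of the kind of energy shifts a reaction energy by 14.7 kcal/mol and the difference within a pair by 0.2 kcal/mol, median sizes; in eight pairs out of ten the difference changes by at most 0.4 kcal/mol; of 88 pairs with a lower member in electronic energy, that member is still the lower in free energy in 74, the other one in none, and the call is too close in 14; that count includes this pair.

If a further pair from the class is to be judged, no correction is applied: the difference in electronic energy is taken over in free energy, and eight times out of ten that misses by 0.4 kcal/mol or less; of the 88 ranked pairs the ranking survives in 74; one reaction energy alone shifts by 14.7 kcal/mol in the median, at least double the 0.2 kcal/mol of a difference; the counts compare one setting with the other and give no verdict on the harmonic treatment.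

The rule, applied to this pair, misses by 0.4 kcal/mol, within the 0.4 kcal/mol allowed; in electronic energy as in free energy, the lower reaction energy belongs to the hydrogen member.

How often such an estimate holds was counted on some computed cases of the class; for further cases it may hold less often.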